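What sits on the reacting atoms? The reaction as drawn is `COC(=O)[N:3]=[N+:4]=[N-:2].C[C:9]#[C:5]CO>>COC(=O)[n:3]1[n:4][n:2][c:9](C)[c:5]1CO`. The ester group stands on N3, at one end of the chain N3, N4, N2. On the other partner, C5 carries the hydroxymethyl group and C9 the methyl group. Two bonds form, N3-C5 and N2-C9.

As drawn, from left to right, this step is a 1,3-dipolar cycloaddition of an azide to an alkyne.

What has to be known first is the height of the climb. The forecaster reasoned that the ester group would make the azide a better acceptor toward the alkyne. It expected this pairing to lower the barrier. The internal alkyne should cost something in return, since its two substituents would have to bend back. The forecaster judged the barrier by balancing that gain against that cost. For the energy released, the forecaster reasoned that two new carbon-nitrogen bonds and a new ring should pay for the bonds given up. It expected the alkyne substituents to reduce that release slightly.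

What does a number mean here? The setting, unless another is named: electronic energy, ωB97M-V/def2-TZVP//B3LYP-D3(BJ)/def2-SVP, the gas phase, with a barrier measured from the separated molecules.

For the saddle point, the calculation brings a barrier of 16.3 kcal/mol at ωB97M-V/def2-TZVP//B3LYP-D3(BJ)/def2-SVP in the gas phase, in electronic energy, above the separated molecules. The blind forecast of 24.0 kcal/mol for the barrier in electronic energy above the separated molecules at ωB97M-V/def2-TZVP//B3LYP-D3(BJ)/def2-SVP in the gas phase turned out 7.7 kcal/mol too high.

But counted from where? The two partners also meet in a complex at the reactant end of the path. From that minimum the climb comes out as a barrier of 24.1 kcal/mol at ωB97M-V/def2-TZVP//B3LYP-D3(BJ)/def2-SVP in the gas phase, in electronic energy, above the complex of the two partners.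

How far apart do the two zeros lie at the level of the geometries? Counted from the complex of the two partners the barrier in electronic energy at B3LYP-D3(BJ)/def2-SVP in the gas phase is 13.5 kcal/mol higher than counted from the separated molecules. The depth of the complex is no sharp number here: in a double-zeta basis close partners borrow each other's basis functions, and that lowers both the complex and the transition state by a few kcal/mol against the separated molecules.

What does the barrier owe to the method? One set of structures, the saddle point and the minima on both sides as optimised at B3LYP-D3(BJ)/def2-SVP, gives a barrier in electronic energy above the separated molecules in the gas phase of 8.1 kcal/mol at B3LYP-D3(BJ)/def2-SVP, 6.8 kcal/mol at B3LYP-D3(BJ)/6-31G(d), 19.2 kcal/mol at M06-2X/def2-TZVP, 13.3 kcal/mol at PBE0-D3(BJ)/def2-TZVP and 16.3 kcal/mol at ωB97M-V/def2-TZVP. Taking the changes singly, in electronic energy in the gas phase, the change from B3LYP-D3(BJ)/def2-SVP to B3LYP-D3(BJ)/6-31G(d)//B3LYP-D3(BJ)/def2-SVP lowers the barrier, counted from the separated molecules, by 1.3 kcal/mol. Next, in electronic energy in the gas phase, the change from B3LYP-D3(BJ)/def2-SVP to M06-2X/def2-TZVP//B3LYP-D3(BJ)/def2-SVP raises the barrier, counted from the separated molecules, by 11.1 kcal/mol. A third change remains: in electronic energy in the gas phase, the change from B3LYP-D3(BJ)/def2-SVP to PBE0-D3(BJ)/def2-TZVP//B3LYP-D3(BJ)/def2-SVP raises the barrier, counted from the separated molecules, by 5.2 kcal/mol.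

Where does the step lead? The path yields a reaction energy of -57.5 kcal/mol at B3LYP-D3(BJ)/def2-SVP in the gas phase, in electronic energy, between the minima at the two ends of the path. It also carries a reaction energy of -61.2 kcal/mol at ωB97M-V/def2-TZVP//B3LYP-D3(BJ)/def2-SVP in the gas phase, in electronic energy, between the minima at the two ends of the path. The calculation records a reaction energy of -69.0 kcal/mol at ωB97M-V/def2-TZVP//B3LYP-D3(BJ)/def2-SVP in the gas phase, in electronic energy, between the separate, relaxed molecules of the two sides. The blind forecast of -58.0 kcal/mol for the reaction energy in electronic energy between the separate, relaxed molecules of the two sides at ωB97M-V/def2-TZVP//B3LYP-D3(BJ)/def2-SVP in the gas phase turned out 11.0 kcal/mol too high.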